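`COC(=O)O[C:1]1=[CH:8][C@H:4](c2ccccc2)[N:6]=[N:5][CH2:2]1`

When the group on C1 of a six-membered azo ring is exchanged, how far does the barrier to losing dinitrogen move, and what at the transition state moves with it?

The two molecules are `COC(=O)O[C:1]1=[CH:8][C@H:4](c2ccccc2)[N:6]=[N:5][CH2:2]1`, the methoxycarbonyloxy member, and `Cl[C:1]1=[CH:8][C@@H:4](c2ccccc2)[N:6]=[N:5][CH2:2]1`, the chloro member. Each has a ring of six atoms, C1, C8, C4, N6, N5 and C2, with a phenyl group on C4. The reaction is drawn for the methoxycarbonyloxy member as `COC(=O)O[C:1]1=[CH:8][C@H:4](c2ccccc2)[N:6]=[N:5][CH2:2]1>>COC(=O)O[C:1](/[CH:8]=[CH:4]/c1ccccc1)=[CH2:2].[N:6]#[N:5]`. C4-N6 breaks, C2-N5 breaks, and N5 and N6 leave as dinitrogen. In the open chain that stays behind, C4-C8 rises to a double bond, C1-C2 rises to a double bond, and C8-C1 drops to a single bond; in the dinitrogen, N5-N6 rises to a triple bond.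

The one change stands on C1. That atom neither gains nor loses a neighbour; its two ring bonds change order. It stands next to C2, an atom that loses a bond, and two bonds away from C4, the other such carbon. Two questions are open. Does the exchange reach the barrier at all? And does it reach the breaking bond at C2, beside the group, or the one at C4, beyond C8?

The energies come in here. Unless something else is named, an energy here is an electronic energy at ωB97M-V/def2-TZVP on geometries from B3LYP-D3(BJ)/def2-SVP in the gas phase, and a barrier is counted from the reactant at its lowest located minimum. For the barrier itself, from the methoxycarbonyloxy member to the chloro member the barrier in electronic energy above the reactant at its lowest located minimum at ωB97M-V/def2-TZVP//B3LYP-D3(BJ)/def2-SVP in the gas phase goes down by 1.5 kcal/mol, from 11.7 kcal/mol to 10.2 kcal/mol.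

The transition states are next, and a word on their description belongs in front of them: the charges are IAO charges and the bond orders are of Wiberg's kind, in the IAO basis, at B3LYP-D3(BJ)/def2-SVP. The bond to ask about is C2-N5, then C4-N6, each in one member and then in the other. How long are they? Starting with the carbonate, C4-N6 at the transition state of the methoxycarbonyloxy member, 1.89 Å, is longer than C2-N5, 1.71 Å. Turning to the chlorinated ring, C4-N6 at the transition state of the chloro member, 1.91 Å, is longer than C2-N5, 1.69 Å. Set side by side, the two members are about the same in the C4-N6 distance, the C2-N5 distance, the charge on C4, the charge on C2, the charge on N5 and the charge on N6, all at the transition state.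

Where does each saddle point stand on the path? In the calculation, the transition state is early in both members.

Both reactions end in the open chain and free dinitrogen, and for that end point the reaction energy in electronic energy between the separate, relaxed molecules of the two sides at ωB97M-V/def2-TZVP//B3LYP-D3(BJ)/def2-SVP in the gas phase for the chloro member, -40.8 kcal/mol, is lower than that for the methoxycarbonyloxy member, -38.9 kcal/mol.

One further reading of the two barriers remains: the barrier in electronic energy above the reactant at its lowest located minimum at B3LYP-D3(BJ)/def2-SVP in the gas phase for the chloro member, 7.1 kcal/mol, is lower than that for the methoxycarbonyloxy member, 8.6 kcal/mol.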